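`[H]/N=[C:2](\OC)[NH:8][CH:7]=[O:3]`

On C2 the drawing carries a methoxy group and an imine nitrogen with one hydrogen, and on N8 a hydrogen and a formyl group, made up of C7, its hydrogen and O3: `[H]/N=[C:2](\OC)[NH:8][CH:7]=[O:3]>>[H]/N=[C:2](\OC)[O:3]/[CH:7]=[N:8]/[H]`. The bonds that change in this step: a carbon-oxygen bond forms, a carbon-nitrogen bond breaks, a carbon-nitrogen single bond becomes a double bond and a carbon-oxygen double bond becomes a single bond; the members of its class, steps that start from one molecule, drawn from two public data sets and recomputed here, share this pattern. For the class it counts which bonds change and which of them share an atom, nothing else in the molecule; no member has more than 10 non-hydrogen atoms. The reactant is an open chain in which C2 is bonded to three heteroatoms: the imine nitrogen by a double bond, the methoxy oxygen and N8 by single bonds. N8 links C2 to C7, and O3, double-bonded to C7 alone, is the terminal atom of that chain, three bonds along from C2. Of the two reacting carbons, C7 bears a hydrogen and C2 bears none. All atoms are drawn neutral, and reactant and product are isomers. The new bond C2-O3 joins the two ends of the path C2, N8, C7, O3. C2-N8 breaks in the same step, N8-C7 rises to a double bond and C7-O3 drops to a single bond. At the saddle point the reacting atoms form a ring of four atoms. In the product O3 bridges C2 and C7, and N8 is an imine nitrogen on C7 with its one hydrogen. Measured from the minimum at the reactant end of the path, the two barriers share one level, B3LYP-D3(BJ)/def2-SVP, which also gave geometries and harmonic frequencies; the gas counts as ideal, 1 atm, 298.15 K; in this class one molecule passes through the saddle point. Zero-point energy, thermal enthalpy and entropy all change on the way up; the first two changes, and minus the temperature times the third, make the electronic barrier a free energy of activation. This step's barrier: 56.5 kcal/mol in electronic energy, 54.8 kcal/mol in free energy; the correction is -1.7 kcal/mol. 111 of this class's steps give a median correction of -2.3 kcal/mol; their middle four fifths span -3.1 kcal/mol to -1.1 kcal/mol; the step told here lies inside that range. A margin of 1.2 kcal/mol around the electronic barrier less 2.3 kcal/mol took in at least four in five of these steps: keep it for a further step. On this step the rule predicts 54.2 kcal/mol, the calculation finds 54.8 kcal/mol, 0.6 kcal/mol away, inside the margin.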